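I have one reaction in front of me: `N[C:9](C[N:2]=[CH2:7])([OH:6])[CH2:8]O>>N[C:9](C[N:2]([CH3:7])[CH2:8]O)=[O:6]`. The forecaster thought of a concerted group transfer of the retro-ene type. I read the drawing for myself. C9 carries an amino group, the hydroxyl oxygen O6, the carbon C8 with its own hydroxyl, and a methylene that leads to N2. N2 is double-bonded to C7, a terminal methylene. On the product side, C9 is double-bonded to O6. N2 now carries C7 as a methyl group, C8 as a hydroxymethyl group, and that same methylene. Two bonds form: C7-H6 and C8-N2. Two bonds break: O6-H6 and C8-C9. C9-O6 rises to a double bond, and C7-N2 drops to a single bond. The reacting atoms form a ring of six atoms at the transition state.

Now the forecaster's reasoning. It reasoned that a migrating carbon would be geometrically demanding, because that carbon would have to sit between two centres. The forecaster expected the hydrogen transfer from oxygen to carbon to be hard as well. It reasoned that the barrier should lie above that of a simple hydrogen shift. The forecaster argued that the strong pull toward the amide should lower the barrier again. At the saddle point, the hydrogen transfer was expected to be advanced. The forecaster expected C8-N2 to be still long there, because amide formation would let that bond finish forming past the saddle point. The forecaster judged that these two would balance, and it concluded that the transition state would be central.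

I commit to that picture and turn to the calculation. Energies are given in electronic energy at M06-2X/def2-TZVP//B3LYP-D3(BJ)/def2-SVP in the gas phase, unless something else is named, and a barrier is counted from the minimum at the reactant end of the path. I begin with the energy of the whole step. The calculation gives a reaction energy of -21.9 kcal/mol in electronic energy between the minima at the two ends of the path at M06-2X/def2-TZVP//B3LYP-D3(BJ)/def2-SVP in the gas phase. Now the climb. The computed path has a barrier in electronic energy above the minimum at the reactant end of the path at M06-2X/def2-TZVP//B3LYP-D3(BJ)/def2-SVP in the gas phase that comes to 87.6 kcal/mol. The blind forecast of 38.0 kcal/mol for the barrier in electronic energy above the minimum at the reactant end of the path at M06-2X/def2-TZVP//B3LYP-D3(BJ)/def2-SVP in the gas phase came out 49.6 kcal/mol too low.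

Next, the geometry, one bond at a time. I start with the bond that H6 must make to C7. The optimised structures have C7-H6 measuring 1.11 Å at the product end of the path and C7-H6 measuring 1.80 Å at the transition state. The forecast of 1.35 Å for C7-H6 came out 0.45 Å too short. I move to the bond that joins C8 to N2. Here I find C8-N2 measuring 1.45 Å at the product end of the path and C8-N2 measuring 2.04 Å at the transition state. The forecast of 2.10 Å for C8-N2 came out 0.06 Å too long, which counts as a hit.

Now the two bonds that break. For the hydroxyl bond I have O6-H6 measuring 0.97 Å at the reactant end of the path and O6-H6 measuring 1.04 Å at the transition state. For the carbon-carbon bond I have C8-C9 measuring 1.55 Å at the reactant end of the path and C8-C9 measuring 2.41 Å at the transition state.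

I want one common scale for all of them. The charges are IAO charges and the bond orders are of Wiberg's kind, in the IAO basis, at B3LYP-D3(BJ)/def2-SVP. I look at C7, where H6 must land. It carries -0.10 e on C7 at the reactant end of the path and -0.37 e on C7 at the transition state. The two remaining bonds change in order, and I note C9-O6 with a bond order of 1.19 and C7-N2 with a bond order of 1.45.

Now the sequence. The path runs in one stage. Along the path C8-C9 changes before C8-N2. Along the path O6-H6 and C7-H6 change together.

How far has each bond come? C7-H6 stands at 18% of its change in bond order at the transition state, and O6-H6 stands at 21% of its change in bond order. C8-N2 stands at 45% of its change in bond order, and C8-C9 stands at 76% of its change in bond order. The calculation also assigns a synchronicity of 0.66 at the transition state. The four forming and breaking bonds have made 40% of their change in bond order on average at the transition state. That leaves the place of the saddle point on the path: the blind forecast that the transition state would be central does not hold: the saddle point is early.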